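`O=[N+]([O-])c1cccc([C@H:8]2[CH:3]=[CH:4][CH2:7][S@@:9](=O)[O:6]2)c1>>O=[N+]([O-])c1cccc(/[CH:8]=[CH:3]/[CH:4]=[CH2:7])c1.O=[S:9]=[O:6]`

`COC[C@H:8]1[CH:3]=[CH:4][CH2:7][S@@:9](=O)[O:6]1>>COC/[CH:8]=[CH:3]/[CH:4]=[CH2:7].O=[S:9]=[O:6]`

As drawn, from left to right, either reaction is a retro-hetero-Diels-Alder loss of sulfur dioxide from a sultine to a diene.

Both the 3-nitrophenyl member and the methoxymethyl member start from the same six-membered ring, and the same atoms react in each. Going round the ring, C8 is bonded to C3, C3 is double-bonded to C4, C4 is bonded to the methylene carbon C7, C7 is bonded to the sulfur S9, S9 is bonded to the ring oxygen O6, and O6 closes back onto C8. S9 also carries a second oxygen outside the ring, joined by a double bond. In both reactions C7-S9 breaks and C8-O6 breaks, and the ring opens into two fragments. Along the carbon chain, C7-C4 rises to a double bond, C3-C8 rises to a double bond, and C4-C3 drops to a single bond. O6-S9 rises to a double bond. The one change between the members is the group on C8, an atom of the breaking C8-O6 bond. In the 3-nitrophenyl member, C8 carries a benzene ring directly, with a nitro group meta to the point of attachment. In the methoxymethyl member, C8 carries a methylene carbon bonded to an oxygen that bears a methyl group. The products are sulfur dioxide, made up of S9, O6 and the second oxygen, and a diene built on the four carbons C8, C3, C4 and C7, drawn trans across C3-C8, with the group still on C8 and a terminal methylene at C7.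

The numbers compared are electronic energies in the gas phase; one set of geometries, from B3LYP-D3(BJ)/def2-SVP, serves both levels; gaps of 1.0 kcal/mol or less are left uncalled; the zero of both barriers is the reactant at its lowest located minimum. At B3LYP-D3(BJ)/def2-SVP the barrier is 17.2 kcal/mol for the 3-nitrophenyl member and 20.9 kcal/mol for the methoxymethyl member; the gap is 3.7 kcal/mol, and the lower barrier is the 3-nitrophenyl member's. The 3-nitrophenyl member's barrier stands at 11.9 kcal/mol and the methoxymethyl member's at 15.6 kcal/mol at B3LYP-D3(BJ)/def2-TZVP; the 3-nitrophenyl member's is the lower by 3.7 kcal/mol. Between B3LYP-D3(BJ)/def2-SVP and B3LYP-D3(BJ)/def2-TZVP the two barriers move by -5.3 kcal/mol (the 3-nitrophenyl member) and -5.3 kcal/mol (the methoxymethyl member): taken as the methoxymethyl member's barrier less the 3-nitrophenyl member's, the gap is +3.7 kcal/mol before the change and after, the same to the tenth. Taking the counted pairs of the class together, 240 pairs of 221 reactions, barriers move by 4.4 kcal/mol in the median, gaps by 0.3 kcal/mol, each taken without its sign; in eight of ten pairs the gap moves by 1.0 kcal/mol at most; among the 117 pairs with a called gap at B3LYP-D3(BJ)/def2-SVP the order is the same at B3LYP-D3(BJ)/def2-TZVP for 105, the other way round for none and too close to call for 12; the count takes in this pair too. For a further pair of this class, what the gap is at B3LYP-D3(BJ)/def2-SVP serves as the estimate at B3LYP-D3(BJ)/def2-TZVP, and eight of ten stay within 1.0 kcal/mol of that; the barriers themselves move at least twice as far: 4.4 kcal/mol in the median against 0.3 kcal/mol; these numbers leave aside how near either level comes to the truth. For this pair the gap's move is 0.0 kcal/mol: within the 1.0 kcal/mol that covers eight cases of ten; and the order stands: the lower barrier is the 3-nitrophenyl member's at B3LYP-D3(BJ)/def2-SVP and at B3LYP-D3(BJ)/def2-TZVP.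

How often such an estimate holds was counted on some computed cases of the class; for further cases it may hold less often.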